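`[CH2-][C:4]1=[N:8]CC=[N+:1]1C`

How far does the barrier of a step like this one depend on the calculation behind it, and what should I allow for on the next one?

Start from what sits at the reacting atoms as drawn: a methylene end on C4 and a methyl group on N1, in `[CH2-][C:4]1=[N:8]CC=[N+:1]1C>>C=[C:4]=[N:8]C/C=[N:1]/C`. A class here gathers steps in which the same bonds change; in this step a carbon-nitrogen bond breaks and a carbon-carbon single bond becomes a double bond; its fellow members are steps that start from one molecule, from a public data set, recomputed here. Of a structure only the changing bonds, and which of them have an atom in common, decide on membership; 10 non-hydrogen atoms is the largest member's size.

The reactant is a five-membered ring with two formal charges. The negative charge stands on the exocyclic methylene carbon and the positive charge on N1, and C4 lies between them, bonded to both. From C4 the ring runs through a double bond to N8, then through a ring methylene carbon to a methine carbon that is double-bonded to N1. In this step N1-C4 breaks, no bond forms, and the ring opens to a chain. The product carries no formal charges. C4 now bears two double bonds, one to the terminal methylene carbon and one to N8, which makes that end a ketenimine. N1, now uncharged, is the nitrogen of an imine, and a methylene group links the imine carbon to N8.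

The geometries come from B3LYP-D3(BJ)/def2-SVP; the barriers, electronic energies in the gas phase, count from the minimum at the reactant end of the path. -0.4 kcal/mol: by so much this step's barrier moves from M06-2X/def2-TZVP, 6.1 kcal/mol, to ωB97M-V/def2-TZVP, 5.7 kcal/mol. Of its class 87 steps are computed alike: for them that move has a median of -0.9 kcal/mol, and eight of ten lie between -1.5 kcal/mol and -0.3 kcal/mol: this step lies inside that span. For a next step of this class computed alike, add the class's median to its barrier at M06-2X/def2-TZVP and allow 0.6 kcal/mol either way for the barrier at ωB97M-V/def2-TZVP: it held in eight of ten or more of these steps. If nothing is added, this step's barrier at M06-2X/def2-TZVP is 0.4 kcal/mol off the one at ωB97M-V/def2-TZVP; the class's median added gives a sum of 5.2 kcal/mol, 0.5 kcal/mol away: within the allowance; on this step the median added makes the miss larger, not smaller. This step is itself among the 87 steps counted.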